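Stand with me at the reactant end of the path, where every bond is still as drawn. What you have is `C[C:8]1=[CH:2][C-:6]=[NH+:1][CH:4]1C`, a ring of five atoms: N1, C6, C2, C8 and C4. N1 carries a hydrogen and a formal positive charge, and its neighbour C6 carries the formal negative charge. C8 bears a methyl group and is drawn with a double bond to C2. C4 bears the other methyl group and is joined by single bonds to C8 and to N1.

Now look at the other end, `C/[C:8]([CH:2]=[C:6]=[NH:1])=[CH:4]\C`. Is there still a ring? There is none: the product is an open chain. Read the whole change as `C[C:8]1=[CH:2][C-:6]=[NH+:1][CH:4]1C>>C/[C:8]([CH:2]=[C:6]=[NH:1])=[CH:4]\C`. C4-N1 breaks, and that is the only bond of the ring that is given up. In the drawn structures C8-C4 rises to a double bond, C8-C2 drops to a single bond, and C2-C6 rises to a double bond. The formal charges on N1 and C6 are gone in the product drawing. All five reacting atoms are the ring atoms themselves, so the transition state has the reacting atoms in a ring of five.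

What do you want to know, then? How high is the climb? Where on the path does the top lie? And how long is C4-N1, and what is left of it, at the places where we stop to look?

Two conventions, and then we walk. For the bonds, charges are IAO charges and bond orders are Wiberg bond orders in the IAO basis. For the energies, the level is B3LYP-D3(BJ)/def2-SVP in the gas phase and the energies are given in electronic energy, unless something else is named; a barrier is counted from the minimum at the reactant end of the path.

Does the ring open in several acts with a rest in between? The calculation says that the path runs in one stage.

Our first stop is on the way up, and the thing to watch there is the distance between C4 and N1. The calculation gives that at 26% of the stretch of the path in which the bonds change the electronic energy at B3LYP-D3(BJ)/def2-SVP in the gas phase is 22.7 kcal/mol above the minimum at the reactant end of the path, with C4-N1 at 1.82 Å (bond order 0.71).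

How far along must you go until this bond is at the midpoint of its change? According to the calculation, C4-N1 reaches half of its change at 46% of the stretch of the path in which the bonds change.

And the top itself? In the calculation the transition state comes at 56% of that stretch. What does that mean for its character? Here judged by how far the bond changes have come, the transition state is late.

Now the height you have been waiting for. At the top the calculation finds a 29.7 kcal/mol barrier in electronic energy above the minimum at the reactant end of the path at B3LYP-D3(BJ)/def2-SVP in the gas phase. Does a second method on the same geometries see the same height? It yields a 37.2 kcal/mol barrier in electronic energy above the minimum at the reactant end of the path at ωB97M-V/def2-TZVP//B3LYP-D3(BJ)/def2-SVP in the gas phase.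

Walk on past the top, toward the open chain. Keep your eye on the same pair of atoms, C4 and N1, and ask what still connects them. Close to the end of the stretch, the calculation gives that at 98% of the stretch of the path in which the bonds change the electronic energy at B3LYP-D3(BJ)/def2-SVP in the gas phase is 18.5 kcal/mol above the minimum at the reactant end of the path, with C4-N1 at 2.59 Å (bond order 0.08).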